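Study notes, azide plus alkyne, written for later me. First the drawing: `CC[N:2]=[N+:6]=[N-:4].Clc1ccc([C:5]#[CH:8])cc1>>CC[n:2]1[n:6][n:4][c:5](-c2ccc(Cl)cc2)[cH:8]1`. The ethyl group sits on N2, at one end of the azide chain. N6 is the central nitrogen and N4 the bare terminal one. On the other partner a triple bond joins C5 and C8; C5 carries the para-chlorophenyl ring and C8 carries a hydrogen.

As drawn, from left to right, this step is a 1,3-dipolar cycloaddition of an azide to an alkyne.

Two bonds form, N2-C8 and N4-C5. The product ring has five atoms, three of them nitrogen.

What would one expect from the structures alone? The forecaster reasoned that the alkyne carries no strong acceptor and that the alkyl group polarises the azide only weakly. It expected the transition state to demand distortion of the linear azide and bending at the alkyne substituents. It thought the aryl conjugation should lower the alkyne's acceptor orbital slightly and bring the barrier somewhat below that of a wholly unactivated alkyne. For the overall energy, the forecaster reasoned that two pi bonds would become two sigma bonds and that the new ring would bring stabilisation of its own. It expected a strongly exothermic step, with the aryl conjugation adding a little more.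

Now to pin down what "the barrier" means.

Here the level is ωB97M-V/def2-TZVP//B3LYP-D3(BJ)/def2-SVP in the gas phase, energies are told in electronic energy and a barrier is measured from the separated molecules, save where something else is named.

The climb to the saddle point comes out as a barrier of 19.9 kcal/mol at ωB97M-V/def2-TZVP//B3LYP-D3(BJ)/def2-SVP in the gas phase, in electronic energy, above the separated molecules.

The blind forecast of 25.0 kcal/mol for the barrier in electronic energy above the separated molecules at ωB97M-V/def2-TZVP//B3LYP-D3(BJ)/def2-SVP in the gas phase was 5.1 kcal/mol too high.

Next, the other kinds of energy, one at a time. Zero-point energy brings a barrier of 20.5 kcal/mol at ωB97M-V/def2-TZVP//B3LYP-D3(BJ)/def2-SVP in the gas phase, in electronic energy with zero-point energy, above the separated molecules. Enthalpy comes next, with a barrier of 20.2 kcal/mol at ωB97M-V/def2-TZVP//B3LYP-D3(BJ)/def2-SVP in the gas phase, in enthalpy, above the separated molecules. Then free energy, where the calculation has a barrier of 31.8 kcal/mol at ωB97M-V/def2-TZVP//B3LYP-D3(BJ)/def2-SVP in the gas phase, in free energy (harmonic, 1 atm), above the separated molecules. Treating the low modes after Grimme gives a barrier of 33.2 kcal/mol at ωB97M-V/def2-TZVP//B3LYP-D3(BJ)/def2-SVP in the gas phase, in free energy (low modes after Grimme, 1 atm), above the separated molecules.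

The standard state is the reference concentration to which a free energy is tied, and for a dissolved species that is a fixed molarity. On that reference the harmonic treatment stands at a barrier of 29.9 kcal/mol at ωB97M-V/def2-TZVP//B3LYP-D3(BJ)/def2-SVP in the gas phase, in free energy (harmonic, 1 M), above the separated molecules. The low-mode treatment on the same reference stands at a barrier of 31.3 kcal/mol at ωB97M-V/def2-TZVP//B3LYP-D3(BJ)/def2-SVP in the gas phase, in free energy (low modes after Grimme, 1 M), above the separated molecules.

Where does the count start? The same saddle point also stands at a barrier of 23.8 kcal/mol at ωB97M-V/def2-TZVP//B3LYP-D3(BJ)/def2-SVP in the gas phase, in electronic energy, above the complex of the two partners. The free-energy counterpart is a barrier of 25.5 kcal/mol at ωB97M-V/def2-TZVP//B3LYP-D3(BJ)/def2-SVP in the gas phase, in free energy (low modes after Grimme, 1 M), above the complex of the two partners.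

Last, where the step leads. The path closes with a reaction energy of -72.3 kcal/mol at ωB97M-V/def2-TZVP//B3LYP-D3(BJ)/def2-SVP in the gas phase, in electronic energy, between the minima at the two ends of the path. The geometry method alone returns a reaction energy of -70.7 kcal/mol at B3LYP-D3(BJ)/def2-SVP in the gas phase, in electronic energy, between the minima at the two ends of the path. The separated sides come to a reaction energy of -76.2 kcal/mol at ωB97M-V/def2-TZVP//B3LYP-D3(BJ)/def2-SVP in the gas phase, in electronic energy, between the separate, relaxed molecules of the two sides.

The blind forecast of -58.0 kcal/mol for the reaction energy in electronic energy between the separate, relaxed molecules of the two sides at ωB97M-V/def2-TZVP//B3LYP-D3(BJ)/def2-SVP in the gas phase was 18.2 kcal/mol too high.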